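The step as drawn is `COC(=O)[C:2](=[CH2:1])/[CH:5]=[CH:4]/COC/[CH:7]=[CH:9]/F>>COC(=O)[C:2]1=[CH:5][C@@H:4]2COC[C@H:7]2[C@H:9](F)[CH2:1]1`. The step drawn here, read from left to right, is an intramolecular Diels-Alder reaction. The methyl ester group sits on C2, next to the terminal methylene carbon C1. C2 is joined by a single bond to C5, and C5 is double-bonded to C4, which gives a conjugated diene running from C1 to C4 with the ester group on an inner carbon. C4 carries a methylene group that leads through the ether oxygen and a further methylene group to C7. This tether of three atoms ties the diene to the alkene carbons C7 and C9, and C9 carries the fluorine atom. C5, C4, C7 and C9 each bear one hydrogen, and C1 bears two. Two bonds form: C1-C9 joins the methylene end of the diene to the fluorine-bearing carbon, and C4-C7 joins the other diene end to the tethered alkene carbon. C2-C5 rises to a double bond. Each of C1-C2, C5-C4 and C9-C7 drops to a single bond. The product holds a six-membered carbocycle fused to a five-membered ring that contains the ether oxygen. In it C1 is a ring methylene group, C9 bears fluorine and one hydrogen, C4 and C7 are the fusion carbons with one hydrogen each, and C2, with the ester group, and C5 are the two carbons of the ring double bond. Both barriers count from the reactant at its lowest located minimum, at B3LYP-D3(BJ)/def2-SVP, with geometries and harmonic frequencies of that level, as an ideal gas at 298.15 K and 1 atm; in this class one molecule passes through the saddle point. Three terms lead from the electronic barrier to the free energy of activation: zero-point energy, thermal enthalpy, and minus the temperature times the entropy, each as a change. This step's barrier: 23.6 kcal/mol in electronic energy, 25.5 kcal/mol in free energy; the correction is +1.9 kcal/mol. 338 steps counted for the class: a median correction of +4.1 kcal/mol, four in five between +2.8 kcal/mol and +5.1 kcal/mol; this step's correction lies under that range. With 4.1 kcal/mol added, the electronic barrier met the barrier in free energy within 1.3 kcal/mol in at least four of five counted steps; the same serves for a further step of the class. Checked on this step itself: 27.7 kcal/mol from the rule, 25.5 kcal/mol from the calculation, a distance of 2.2 kcal/mol, outside the margin.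

How often such an estimate holds was counted on some computed cases of the class; for further cases it may hold less often.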